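Draw the two starting materials, `O=[C:1]1[CH2:9][CH:7]=[CH:5][C@H:3](c2ncco2)[O:6]1` and `O=[C:1]1[CH2:9][CH:7]=[CH:5][C@H:3](C2CCCC2)[O:6]1`, and each is a six-membered lactone with one ring double bond. C1 is the carbonyl carbon, O6 the ring oxygen, C3 the carbon that holds the group, C5 and C7 the two ends of the double bond, and C9 the methylene between C7 and C1. The two molecules differ in the group on C3: an oxazol-2-yl ring, joined through the carbon between its nitrogen and oxygen, in one member and a cyclopentyl ring in the other. That group stands right on a reacting atom. C3-O6 breaks and C9-C1 breaks, and carbon dioxide leaves. C5-C3, C9-C7 and C1-O6 rise to double bonds, and C7-C5 drops to a single bond. The group stays on C3, at one end of the new diene.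

From the structures alone, the forecaster reasoned that the cyclopentyl group could not conjugate with the forming C3-C5 double bond. It reasoned that the oxazol-2-yl ring would conjugate with that bond directly. The forecaster thought this conjugation would stabilise both the transition state and the diene product. It expected part of the product's stabilisation to be felt in the barrier. The forecaster expected the oxazol-2-yl member to have the lower barrier, and it guessed the size of the gap as well.

Barriers are counted from the reactant at its lowest located minimum; unless something else is named they are given in electronic energy, in the gas phase, at ωB97M-V/def2-TZVP//B3LYP-D3(BJ)/def2-SVP. As to the two barriers, the blind forecast that the oxazol-2-yl member would have the lower barrier holds: the barrier in electronic energy above the reactant at its lowest located minimum at ωB97M-V/def2-TZVP//B3LYP-D3(BJ)/def2-SVP in the gas phase for the cyclopentyl member, 49.7 kcal/mol, is higher than that for the oxazol-2-yl member, 47.0 kcal/mol. The blind forecast of 3.0 kcal/mol for the gap by which the oxazol-2-yl member would lie below the other, both barriers taken in electronic energy above the reactant at its lowest located minimum at ωB97M-V/def2-TZVP//B3LYP-D3(BJ)/def2-SVP in the gas phase, came out 0.3 kcal/mol too large, which counts as a hit. With the swap on C3 from cyclopentyl to oxazol-2-yl, the barrier in electronic energy above the reactant at its lowest located minimum at ωB97M-V/def2-TZVP//B3LYP-D3(BJ)/def2-SVP in the gas phase of the oxazol-2-yl member lies 2.7 kcal/mol below that of the cyclopentyl member.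

Next come the transition states, one bond at a time. The group sits on C3, and the bond to start from is C3-O6. By bond order is meant the Wiberg bond order in the IAO basis, by charge the IAO charge, at B3LYP-D3(BJ)/def2-SVP. For that bond and for three of the ring atoms, the two members are about the same in the share of its change in bond order that C3-O6 has made, the charge on C9, the charge on O6 and the charge on C1, all at the transition state. In the calculation a difference shows at the atom carrying the group: the charge on C3 at the transition state of the cyclopentyl member, 0.07 e, is more positive than that at the transition state of the oxazol-2-yl member, 0.01 e. The other bond that breaks is C9-C1, and there the share of its change in bond order that C9-C1 has made at the transition state of the oxazol-2-yl member, 32%, is smaller than that at the transition state of the cyclopentyl member, 38%.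

How evenly do the two breaking bonds go in each member? At the transition state of the oxazol-2-yl member, C3-O6 is further along than C9-C1, and C3-O6 is further along than C9-C1 at the transition state of the cyclopentyl member. Along the path as a whole, the transition state is central in both members.

What remains is where the step ends, with carbon dioxide and the diene apart. For these computed end points, the reaction energy in electronic energy between the separate, relaxed molecules of the two sides at ωB97M-V/def2-TZVP//B3LYP-D3(BJ)/def2-SVP in the gas phase for the oxazol-2-yl member, -2.7 kcal/mol, is lower than that for the cyclopentyl member, 4.9 kcal/mol.

One more pair of barriers stands beside the first pair for the reader to weigh. The barrier in electronic energy above the reactant at its lowest located minimum at B3LYP-D3(BJ)/def2-SVP in the gas phase for the oxazol-2-yl member, 37.1 kcal/mol, is lower than that for the cyclopentyl member, 43.4 kcal/mol.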